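`Fc1ccc(C[S@H+:8][SiH2-:7])cc1`

Si7-H8 has to be made and S8-H8 has to be broken in `Fc1ccc(C[S@H+:8][SiH2-:7])cc1>>Fc1ccc(C[S:8][SiH3:7])cc1`.

As drawn, from left to right, this step is a shift of a hydrogen from sulfur to silicon in the Lewis adduct of a silylene with a single thiol molecule, the second half of the insertion into the S-H bond, computed in the gas phase.

The reactant is neutral overall and carries two formal charges of opposite sign on neighbouring atoms, a positive one on S8 and a negative one on Si7. S8 has three bonds as drawn: one to Si7, one to H8 and one to a benzylic methylene carbon. The drawing also gives this sulfur a defined configuration. H8 is the sole hydrogen on S8. Si7 is bonded to S8 and bears two further hydrogens, which makes three bonds at silicon beside its negative charge. H8 and Si7 are both bonded to S8, and the new bond joins two atoms that share that sulfur as a neighbour. The methylene carbon links S8 to a benzene ring, and a fluorine atom stands para to that methylene group on the ring. The product is a neutral benzyl silyl sulfide. The new Si7-H8 bond gives Si7 three hydrogens, and S8 is now a two-coordinate sulfur, with both formal charges gone.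

One level throughout, B3LYP-D3(BJ)/def2-SVP, geometries and harmonic frequencies included; 298.15 K, an ideal gas at 1 atm; in this class one molecule passes through the saddle point; each barrier is taken from the reactant at its lowest located minimum. Three terms lead from the electronic barrier to the free energy of activation: zero-point energy, thermal enthalpy, and minus the temperature times the entropy, each as a change. In electronic energy the barrier is 15.9 kcal/mol, in free energy 13.4 kcal/mol: this step's correction comes to -2.5 kcal/mol. One molecule keeps its translation and nearly all its rotation: the entropy term alone comes to -0.1 kcal/mol. Among 141 steps of this class the correction runs from -2.8 kcal/mol to -1.7 kcal/mol in four cases of five, with -2.2 kcal/mol as its median; the step told here lies inside that range. An estimate for a further step of the class: its electronic barrier with 2.2 kcal/mol taken off, give or take 0.6 kcal/mol; at least four counted steps in five bear that out. Here: 15.9 kcal/mol less 2.2 kcal/mol leaves 13.7 kcal/mol, against 13.4 kcal/mol computed: 0.3 kcal/mol apart, inside the margin.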